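`CC(C)[C:9]1=[CH:4][CH:6]=[CH:3][C@@H:5]1[SiH3:7]>>CC(C)[C@@:9]1([SiH3:7])[CH:4]=[CH:6][CH:3]=[CH:5]1`

`CO[C:9]1=[CH:4][CH:6]=[CH:3][C@@H:5]1[SiH3:7]>>CO[C@@:9]1([SiH3:7])[CH:4]=[CH:6][CH:3]=[CH:5]1`

As drawn, from left to right, either reaction is a [1,5]-sigmatropic shift of a silyl group around a cyclopentadiene ring.

The single change between the two structures is the group on C9: an isopropyl group in the isopropyl member, a methoxy group, bonded through its oxygen, in the methoxy member. Each reactant is a cyclopentadiene ring of five carbons, C9, C4, C6, C3 and C5, with double bonds between C9 and C4 and between C6 and C3. C5 is the saturated ring atom and bears a hydrogen and the silyl group; C9 is its ring neighbour. In both reactions Si7-C9 forms and Si7-C5 breaks. The varied group therefore stands on an atom that gains a bond to silicon. C5-C3 rises to a double bond, as does C4-C6; C9-C4 drops to a single bond, as does C6-C3. Each product is again a cyclopentadiene, with C9 as the saturated ring atom, bearing both the silyl group and the varied group.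

The energies at both levels rest on the geometries optimised at B3LYP-D3(BJ)/def2-SVP; the kind of energy and the medium stay the same throughout: electronic energy, in the gas phase; a gap is called only where it is larger than 1.0 kcal/mol; the two barriers have the same kind of zero: the reactant at its lowest located minimum.

For the isopropyl member the barrier at B3LYP-D3(BJ)/def2-SVP is 14.7 kcal/mol, for the methoxy member it is 20.9 kcal/mol; the isopropyl member's is the lower by 6.2 kcal/mol.

The barriers at ωB97M-V/def2-TZVP are 13.1 kcal/mol for the isopropyl member and 19.3 kcal/mol for the methoxy member; the gap is 6.2 kcal/mol, and the lower barrier is the isopropyl member's.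

With the change of level the isopropyl member's barrier moves by -1.6 kcal/mol and the methoxy member's by -1.6 kcal/mol; the gap, the methoxy member's barrier less the isopropyl member's, stays at +6.2 kcal/mol: unchanged to the tenth.

Over 132 counted pairs, made of 107 reactions of this class, a gap moves by 0.6 kcal/mol in the median where a barrier moves by 1.8 kcal/mol (sizes alone), and by 1.0 kcal/mol or less in eight pairs of ten; among the 98 pairs with a called gap at B3LYP-D3(BJ)/def2-SVP the order is the same at ωB97M-V/def2-TZVP for 96, the other way round for none and too close to call for 2; this pair is one of those counted.

Turning to a further pair of the class, what the gap is at B3LYP-D3(BJ)/def2-SVP serves as the estimate at ωB97M-V/def2-TZVP, and eight of ten stay within 1.0 kcal/mol of that; the barriers themselves move at least twice as far: 1.8 kcal/mol in the median against 0.6 kcal/mol; these numbers are on the change of level alone, not on how true either level is.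

For this pair the gap's move is 0.0 kcal/mol: within the 1.0 kcal/mol that covers eight cases of ten; and the order stands: the lower barrier is the isopropyl member's at B3LYP-D3(BJ)/def2-SVP and at ωB97M-V/def2-TZVP.

How often such an estimate holds was counted on some computed cases of the class; for further cases it may hold less often.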